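`CN(C)C(=O)[C:8]1=[N:3][C@H:6](C)[CH2:2]1`

Bonds to make and break, by label: C2-C6, C2-C8, N3-C6 and C8-N3, all four in `CN(C)C(=O)[C:8]1=[N:3][C@H:6](C)[CH2:2]1>>CN(C)C(=O)[C:8](=[CH2:2])/[N:3]=[CH:6]\C`. As drawn, from left to right, this step is a four-electron ring opening of a 1-azetine. Start with the reactant: a four-membered ring of C8, N3, C6 and C2, with one double bond in it, C8-N3. Going round the ring, C8 is the imine carbon, tied to N3 by that double bond and to C2 by a single bond, and it carries the dimethylamide group outside the ring, attached through the carbonyl carbon. N3 has its two ring bonds and no substituent. C6 is the stereocentre, bonded to N3 and C2, with a methyl group and one hydrogen. C2 is a plain methylene carbon with two hydrogens, lying between C6 and C8. The bond to cut is C2-C6, the ring bond opposite C8-N3. C2-C6 breaks, and the ring opens. C8-N3 drops to a single bond. C2-C8 rises to a double bond. N3-C6 rises to a double bond. No hydrogen moves: the two on C2 and the one on C6 stay where they are. The product is an open chain. C2 is now a methylene end, C8 bears the dimethylamide group beside its new double bond, and C6 is an imine carbon with its methyl group and hydrogen, no longer a stereocentre. As drawn, C8 and that methyl group stand on the same side of the N3-C6 double bond. Electronic energies in the gas phase, barriers from the reactant at its lowest located minimum; both levels on geometries from B3LYP-D3(BJ)/def2-SVP. At B3LYP/def2-SVP this step's barrier is 39.1 kcal/mol, at B3LYP-D3(BJ)/def2-SVP 38.2 kcal/mol: a move by -0.9 kcal/mol. Eight of ten of the 328 steps of its class computed alike show a move between -1.3 kcal/mol and +0.3 kcal/mol, with a median of -0.3 kcal/mol: this step lies inside that span. A small median move, -0.3 kcal/mol: on a next step of this class computed alike allow for 1.0 kcal/mol around the barrier at B3LYP/def2-SVP with the median added: so near the sum came to the barrier at B3LYP-D3(BJ)/def2-SVP in eight of ten or more of these steps. This step's own sum, 38.8 kcal/mol, misses its barrier at B3LYP-D3(BJ)/def2-SVP by 0.6 kcal/mol: within the allowance.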